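The reactant `C/C=[C:6](\C)[O:8][C:3](N)=[CH2:5]` is an ether whose oxygen, O8, joins two alkene units. On one side stands C3, which bears an amino group and a double bond to the methylene carbon C5. On the other side stands C6, which bears a methyl group and a double bond to a carbon with a methyl group of its own. The labelling of channel 1, `C/[CH:1]=[C:6](\C)O[C:3](N)=[CH2:5]`, calls that carbon C1. O8 is the single atom between the two double bonds.

This reactant has two rival channels, and in both of them C3-C5 drops to a single bond. Channel 2 is drawn as `C/C=[C:6](\C)[O:8][C:3](N)=[CH2:5]>>C/C=[C:6](\C)[CH2:5][C:3](N)=[O:8]`. In it C6-O8 breaks and C6-C5 forms, and C3-O8 rises to a double bond. Its product is the open-chain amide `C/C=C(\C)CC(N)=O`. Channel 1 is drawn as `C/[CH:1]=[C:6](\C)O[C:3](N)=[CH2:5]>>C[C@H:1]1[CH2:5][C@@:3]2(N)O[C@@:6]21C`. In it C3-C6 and C1-C5 form, and C6-C1 drops to a single bond. Its product, `C[C@H:1]1[CH2:5][C@@:3]2(N)O[C@:6]12C`, has a four-membered carbon ring made of C1, C5, C3 and C6 and a three-membered ring made of C3, C6 and oxygen, and the two rings share C3-C6. In the product of channel 2, O8 is bonded to C3 alone. In the product of channel 1, the oxygen is bonded to both C3 and C6. At each saddle point the reacting atoms form a ring of four atoms.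

The forecaster argued that a thermal closure between two filled double bonds would be electronically disfavoured. It expected that channel 1 would twist the bridging carbon-oxygen bonds out of their preferred angles. The forecaster pictured channel 2 as a tight three-centre shift over O8, C3 and C5. It thought that the amino group would push electron density onto C5. The forecaster reasoned that the lone pairs on oxygen and nitrogen would stabilise a partial positive charge on C3. It thought that the new carbonyl and the open-chain product would lower the transition state further. It judged that this shift would need one bond to break and one to form. The forecaster expected that channel 2 would have the lower barrier and attached a figure to the gap.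

Barriers are counted from the reactant as the data set optimised it on its own; unless something else is named they are given in electronic energy, in the gas phase, at B3LYP-D3/TZVP. The energies are the RGD1 data set's own, at B3LYP-D3/TZVP; the set assigned each saddle point to its reaction with a trained classifier and reports no path followed from any of them at a DFT level; bond orders and charges are ours, at B3LYP-D3(BJ)/def2-SVP on the data set's geometries. The blind forecast that channel 2 would have the lower barrier holds: the barrier in electronic energy at B3LYP-D3/TZVP in the gas phase (above the reactant as the data set optimised it on its own) on channel 2, 58.7 kcal/mol, is lower than that on channel 1, 69.4 kcal/mol. On the size of the gap, the blind forecast of 12.0 kcal/mol for the gap by which channel 2 would lie below the other, both barriers taken in electronic energy at B3LYP-D3/TZVP in the gas phase (above the reactant as the data set optimised it on its own), came out 1.3 kcal/mol too large, which counts as a hit.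

Channel 2 has the lower barrier of the two channels told here. In the calculation, the barrier in electronic energy at B3LYP-D3/TZVP in the gas phase (above the reactant as the data set optimised it on its own) of channel 2 lies 10.7 kcal/mol below that of channel 1. Turning to the two products, the reaction energy in electronic energy at B3LYP-D3/TZVP in the gas phase (between the molecules of the two sides, each as the data set optimised it on its own) on channel 1, 14.8 kcal/mol, is higher than that on channel 2, -32.5 kcal/mol.

The saddle points themselves can now be compared through their changing bonds. By bond order is meant the Wiberg bond order in the IAO basis, at B3LYP-D3(BJ)/def2-SVP on the data set's geometries. Take channel 2 with its bonds to C6: C6-C5 has made 41% of its change in bond order at the transition state of channel 2, and C6-O8 has made 52% of its change in bond order. Across the pair, on average the two forming and breaking bonds stand at 46% of their change in bond order, and the transition state of channel 2 is central.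

Channel 1 has two new bonds to compare. Here C3-C6 has made 25% of its change in bond order at the transition state of channel 1, and C1-C5 has made 54% of its change in bond order. At the transition state of channel 1, C1-C5 is further along than C3-C6. For this pair, on average the two forming bonds stand at 40% of their change in bond order at the transition state of channel 1, and the transition state of channel 1 is early.

Synchronicity compares the two saddle points directly: the synchronicity at the transition state of channel 2, 0.89, is larger than that at the transition state of channel 1, 0.63.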